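I start with what is drawn. The reactant is `OC[C@@H:7]1[O:2][CH2:5]1`. It has a three-membered ring of C7, O2 and C5. C7 carries H7 and a hydroxymethyl group. C5 is a methylene group, bonded to O2 and to C7. O2 bridges the two carbons.

Now the product, `OC[C-:7]=[O+:2][CH3:5]`. The former H7 sits on C5, which has become a methyl group on O2. C7 has no hydrogen any more and is drawn with a negative formal charge. O2 is drawn with a positive one. The hydroxymethyl group stays on C7, untouched.

I list the changes. C7-H7 breaks. C5-H7 forms. C7-C5 breaks, and the ring is opened. C7-O2 rises to a double bond. The whole step is `OC[C@@H:7]1[O:2][CH2:5]1>>OC[C-:7]=[O+:2][CH3:5]`.

What does the saddle point look like? Three of the four named atoms form a ring there, and a bond that changes lies outside that ring. I take that as given and move on.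

Now I need an energy, and I fix the convention: the level is B3LYP-D3(BJ)/def2-SVP in the gas phase and the energies are given in electronic energy, unless something else is named; a barrier is counted from the minimum at the reactant end of the path.

The geometries come from that level; the saddle point and the minima on both sides were optimised there. Every other level is a single point on those structures. How high is the barrier at the geometry's own level? What do the other three levels give for it?

I take them in order of their names, and the barrier in electronic energy above the minimum at the reactant end of the path in the gas phase, always with the saddle point and the minima on both sides as optimised at B3LYP-D3(BJ)/def2-SVP, comes to 77.4 kcal/mol at B3LYP-D3(BJ)/def2-SVP, 77.6 kcal/mol at B3LYP/def2-SVP, 77.0 kcal/mol at M06-2X/def2-TZVP and 75.5 kcal/mol at ωB97M-V/def2-TZVP.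

Next question: what does the step cost between its two ends? The geometry's own level yields a reaction energy in electronic energy between the minima at the two ends of the path at B3LYP-D3(BJ)/def2-SVP in the gas phase that comes to 47.9 kcal/mol. Leaving out the dispersion term, I find a reaction energy in electronic energy between the minima at the two ends of the path at B3LYP/def2-SVP//B3LYP-D3(BJ)/def2-SVP in the gas phase that comes to 47.9 kcal/mol. The next level gives a reaction energy in electronic energy between the minima at the two ends of the path at M06-2X/def2-TZVP//B3LYP-D3(BJ)/def2-SVP in the gas phase that comes to 51.5 kcal/mol. The remaining level has a reaction energy in electronic energy between the minima at the two ends of the path at ωB97M-V/def2-TZVP//B3LYP-D3(BJ)/def2-SVP in the gas phase that comes to 48.8 kcal/mol.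

Now the shifts of the barrier against the geometry's own level, same order. To begin, going from B3LYP-D3(BJ)/def2-SVP to B3LYP/def2-SVP//B3LYP-D3(BJ)/def2-SVP, in electronic energy in the gas phase, moves the barrier, counted from the minimum at the reactant end of the path, by 0.3 kcal/mol, which counts as about the same. Then, going from B3LYP-D3(BJ)/def2-SVP to M06-2X/def2-TZVP//B3LYP-D3(BJ)/def2-SVP, in electronic energy in the gas phase, moves the barrier, counted from the minimum at the reactant end of the path, by 0.4 kcal/mol, which counts as about the same. To finish, going from B3LYP-D3(BJ)/def2-SVP to ωB97M-V/def2-TZVP//B3LYP-D3(BJ)/def2-SVP, in electronic energy in the gas phase, lowers the barrier, counted from the minimum at the reactant end of the path, by 1.9 kcal/mol.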